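The methoxy member: `C[N-:7][N+:8]#[C:2]C(F)(F)F.CO[C:6](C)=[CH2:9]>>CO[C@:6]1(C)[N:7](C)[N:8]=[C:2](C(F)(F)F)[CH2:9]1`.

The methyl member: `C[N-:7][N+:8]#[C:2]C(F)(F)F.C[C:6](C)=[CH2:9]>>C[N:7]1[N:8]=[C:2](C(F)(F)F)[CH2:9][C:6]1(C)C`.

As drawn, from left to right, either reaction is a 1,3-dipolar cycloaddition of a nitrile imine to an alkene.

One swap separates the two: the group on C6 of the alkene is a methoxy group in the methoxy member and a methyl group in the methyl member. Everything else is shared. C6 also carries a fixed methyl group in both, and the other alkene carbon, C9, is a bare methylene end. The nitrile imine is the same molecule in both members: a three-atom chain of N7, N8 and C2, with a methyl group on N7 and a trifluoromethyl group on C2, formal minus on N7 and formal plus on N8.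

Bond changes, the same for both: C2-C9 forms and N7-C6 forms, so the two ends of the chain close onto the two alkene carbons. C9-C6 drops to a single bond. C2-N8, drawn triple in the nitrile imine, stands as a double bond in the product. The swapped group sits directly on a reacting atom: C6 is where N7-C6 forms.

Each product is a pyrazoline, a ring of five atoms running N7, N8, C2, C9, C6, with no formal charges. C9 is now a ring methylene, and C6 keeps both its substituents. In the methoxy member that makes C6 a stereocentre, drawn as a single enantiomer.

The two barriers have one kind of zero: the separated molecules; which barrier is the lower is said only for gaps over 1.0 kcal/mol; the kind of energy and the medium stay the same throughout: electronic energy, in the gas phase; the geometries come from B3LYP-D3(BJ)/def2-SVP for both levels.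

At M06-2X/def2-TZVP the barrier is 7.2 kcal/mol for the methoxy member and 8.4 kcal/mol for the methyl member: the two lie 1.2 kcal/mol apart, and the methoxy member has the lower barrier.

The methoxy member comes to a barrier of 5.7 kcal/mol at ωB97M-V/def2-TZVP, the methyl member to one of 6.8 kcal/mol, a gap of 1.1 kcal/mol with the methoxy member as the lower.

Going from M06-2X/def2-TZVP to ωB97M-V/def2-TZVP, the barrier of the methoxy member moves by -1.5 kcal/mol, that of the methyl member by -1.6 kcal/mol; the methyl member's barrier less the methoxy member's makes a gap of +1.2 kcal/mol before the change and of +1.1 kcal/mol after, a move of 0.1 kcal/mol.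

Across 115 counted pairs of 134 reactions in this class, 1.4 kcal/mol is the median size of a barrier's move and 0.2 kcal/mol that of a gap's; eight of ten gaps move by 0.4 kcal/mol or less; the order that is called at M06-2X/def2-TZVP, in 83 pairs, stands at ωB97M-V/def2-TZVP in 81, is turned round in none and is too close to call in 2; the count holds this pair too.

When a further pair of the class is taken up, take the gap at M06-2X/def2-TZVP as the estimate of the gap at ωB97M-V/def2-TZVP, usually to within 0.4 kcal/mol; the barriers themselves move at least twice as far: 1.4 kcal/mol in the median against 0.2 kcal/mol; these numbers leave aside how near either level comes to the truth.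

This pair's gap moves by 0.1 kcal/mol, within the 0.4 kcal/mol that eight of ten keep; the order of the two holds, with the methoxy member the lower at M06-2X/def2-TZVP as at ωB97M-V/def2-TZVP.

How often such an estimate holds was counted on some computed cases of the class; for further cases it may hold less often.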